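What could the forecaster see, and what could it not? It had the drawn structures and the bonds that change. It had no energy, no length and no bond order from any calculation. The drawing is this: `CN1[CH2:9][C:1](c2cccc(F)c2)=[C:7](C)[CH2:8]1>>Cn1[cH:9][c:1](-c2cccc(F)c2)[c:7](C)[cH:8]1.[H][H]`.

The step drawn here, read from left to right, is a loss of dihydrogen from a five-membered ring (a 1,4-elimination across the ring).

What can be read off that drawing with certainty? The ring holds five atoms: the nitrogen with its methyl group, then C9, C1, C7 and C8. C1 carries the fluorophenyl group and C7 a methyl group. C9 bears H9 and C8 bears H8, and both of these carbons are joined to the nitrogen. H9-C9 breaks, C8-H8 breaks and H9-H8 forms. In the drawn product C1-C7 drops to a single bond, C9-C1 rises to a double bond and C7-C8 rises to a double bond.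

What might somebody reason from this alone? The forecaster reasoned that two strong carbon-hydrogen bonds must be largely broken while the new bond would be only partly formed. It reasoned that the two hydrogens must come within bonding distance. The forecaster judged the methyl on C7 and the fluorophenyl on C1 to be spectators. The forecaster inferred a barrier from these costs, and it gave that barrier a figure. The forecaster pictured H9-C9 stretched beyond its normal length, and it pictured H9-H8 already close to the distance in free dihydrogen. The forecaster judged the breaking bonds to be partly gone, and it thought the forming bond would be close to complete. The forecaster concluded that the transition state would be central.

Each of these claims needs its own test. Before any energy can be judged, its terms must be fixed. Energies are given in electronic energy at ωB97X-D/def2-TZVP//B3LYP-D3(BJ)/def2-SVP in the gas phase, unless something else is named, and a barrier is counted from the minimum at the reactant end of the path.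

How high is the climb? The calculation gives a barrier in electronic energy above the minimum at the reactant end of the path at ωB97X-D/def2-TZVP//B3LYP-D3(BJ)/def2-SVP in the gas phase that comes to 49.4 kcal/mol. The blind forecast of 48.0 kcal/mol for the barrier in electronic energy above the minimum at the reactant end of the path at ωB97X-D/def2-TZVP//B3LYP-D3(BJ)/def2-SVP in the gas phase lies 1.4 kcal/mol under the calculated value and counts as a hit.

And what separates the two ends of the step? The computed answer is a reaction energy of 6.4 kcal/mol in electronic energy between the minima at the two ends of the path at ωB97X-D/def2-TZVP//B3LYP-D3(BJ)/def2-SVP in the gas phase.

Energy alone leaves the geometry open, so the distances come next. Where does the forming bond end up? The departing molecule has H9-H8 at 0.76 Å at the product end of the path. The optimised saddle structure shows H9-H8 at 1.11 Å at the transition state. The forecast of 0.98 Å for H9-H8 is 0.13 Å shorter than the calculated value.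

What of the bond that H9 leaves? Its starting point is H9-C9 at 1.12 Å at the reactant end of the path. The saddle structure then has H9-C9 at 1.50 Å at the transition state. The forecast of 1.48 Å for H9-C9 is 0.02 Å shorter than the calculated value and counts as a hit.

The other carbon-hydrogen bond needs the same check. It starts from C8-H8 at 1.12 Å at the reactant end of the path and reaches C8-H8 at 1.52 Å at the transition state. H9-C9 at the transition state, 1.50 Å, and C8-H8, 1.52 Å, are about the same.

Distances say nothing directly about how much of each bond remains, and that takes a separate measure. By bond order is meant the Wiberg bond order in the IAO basis, by charge the IAO charge, at B3LYP-D3(BJ)/def2-SVP.

Does charge move onto the two hydrogens? The path opens with 0.09 e on H9 at the reactant end of the path and 0.09 e on H8. Next come -0.02 e on H9 at the transition state and -0.02 e on H8.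

How much bonding does the saddle structure retain? The calculation assigns a bond order of 0.40 for H9-H8, a bond order of 0.48 for H9-C9 and a bond order of 0.47 for C8-H8. Within the ring it has a bond order of 1.17 for C9-C1, a bond order of 1.20 for C7-C8 and a bond order of 1.55 for C1-C7.

Do the changes come in separate stages? Along the path the bonds change in one stage. The computed measure of their coordination is a synchronicity of 0.94 at the transition state.

How far has each bond come? H9-H8 has covered 40% of the way to its product bond order at the transition state. That falls short of the forecaster's guess that the forming bond would be close to complete. H9-C9 has covered 47% of the way to its product bond order. C8-H8 has covered 49% of the way to its product bond order. The three forming and breaking bonds have made 45% of their change in bond order on average.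

The blind forecast that the transition state would be central holds: this is a central transition state.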